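`O=[C:4]1[CH2:1][C@:2](c2ccoc2)(C(F)(F)F)[O:8]1`

C1-C4 and C2-O8: those are the two bonds to look for in this reaction, so keep your eye on them as you read it: `O=[C:4]1[CH2:1][C@:2](c2ccoc2)(C(F)(F)F)[O:8]1>>O=[C:4]=[O:8].FC(F)(F)[C:2](c1ccoc1)=[CH2:1]`.

The step drawn here, read from left to right, is a loss of carbon dioxide from a beta-lactone ([2+2] cycloreversion to an alkene).

Let us go through the reactant atom by atom. What does the ring look like? It has four members, and you can walk round it from C4 to C1, on to C2, on to O8 and back to C4. C4 is the carbonyl carbon of the lactone, and the oxygen it bears outside the ring carries no label. C1 is a methylene carbon with two hydrogens, and it stands between C4 and C2. O8 is the ring oxygen, and it links C2 to C4.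

What sits on C2? You can count four different partners there. Two are the ring atoms C1 and O8. The other two are a trifluoromethyl group and a furan ring, joined through a ring carbon that is not bonded to the furan oxygen. C2 is the one stereocentre of the reactant. The neighbouring ring atom C1 bears hydrogens alone, and O8 bears nothing beyond its two ring bonds.

Now, which bonds change? C1-C4 breaks, and the methylene carbon parts from the carbonyl carbon. C2-O8 breaks, and the substituted carbon parts from the ring oxygen. The ring is then open, and its four atoms stand as two pairs. What becomes of each pair? C1-C2 rises to a double bond. O8-C4 rises to a double bond. No bond forms between atoms that were apart in the reactant.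

What comes out? One product is carbon dioxide, `O=[C:4]=[O:8]`, made of C4, O8 and the unlabelled carbonyl oxygen. The other is the alkene `[CH2:1]=[C:2](c1ccoc1)C(F)(F)F`. Its C1 is a methylene end, and its C2 bears both the trifluoromethyl group and the furan ring. In this alkene C2 is no stereocentre. None of the bonds inside the furan ring or the trifluoromethyl group stands among those that change.

Energies are electronic, at B3LYP-D3(BJ)/def2-SVP in the gas phase, counted from the minimum at the reactant end of the path; how far a bond has come means the share made of its change in Wiberg bond order between the path's two ends.

The step has a barrier of 32.9 kcal/mol and a reaction energy of -17.4 kcal/mol.

The saddle point has C1-C4 at 1.72 Å (bond order 0.63) and C2-O8 at 2.24 Å (bond order 0.15).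

58%: so far, on the mean, the two breaking bonds have come at the saddle point; over 142 steps of the class, computed alike, the median is 59%, and the middle eight tenths run from 57% to 60%: this step lies at the lower edge of that span, within a point of its end.

Halved at the median of their reaction energies, -14.7 kcal/mol, these steps show a median of 59% at the saddle points of the more downhill half and of 59% in the other half: within a point of each other: in this class the two halves do not part; this step is of the more downhill half.

Beside two other classes computed alike, from the most downhill on, each with its median reaction energy and the median of how far the bonds have come at its saddle points: a 1,3-dipolar cycloaddition of an azimine to an alkyne, 158 steps: -51.5 kcal/mol, 30%; this step's class, 142 steps: -14.7 kcal/mol, 59%; a retro-hetero-Diels-Alder loss of carbon dioxide from a 3,6-dihydro-2-pyranone to a diene, 409 steps: -0.4 kcal/mol, 53%.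

Of every 100 steps of this step's class 0 have the bond in C1-C4's place further along at the saddle point, 98 the one in C2-O8's place, and in 2 the two are level or no call can be made; in this step C2-O8 is the further along.

Within 2 points of the median of this step's class: there lie eight of ten or more of its steps, and so much a next step of the class has to allow for. This step's barrier is better taken from ωB97M-V/def2-TZVP, which on the same geometries gives 40.7 kcal/mol.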